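`CC(C)C/[CH:4]=[CH:1]/[CH2:9][SiH:7](C)C>>CC(C)C[C@H:4]([CH:1]=[CH2:9])[SiH:7](C)C`

`C[SiH:7](C)[CH2:9]/[CH:1]=[CH:4]/[N+](=O)[O-]>>C[SiH:7](C)[C@H:4]([N+](=O)[O-])[CH:1]=[CH2:9]`

The pair shown is made of two reactions of a single class: each time, from left to right as drawn, a 1,3-silyl shift of an allylsilane.

The single change between the two structures is the group on C4: an isobutyl group in the isobutyl member, a nitro group in the nitro member. The isobutyl group is attached through its methylene carbon, the nitro group through its nitrogen. On the left-hand side of each reaction stands an allylsilane, a three-carbon chain with C4 double-bonded to C1, C1 joined to the methylene carbon C9, and C9 carrying the silicon Si7, which bears one hydrogen and two methyl groups. On the right-hand side stands an isomer of that molecule, with Si7 on C4 and a methylene end at C9. The two members are alike in what happens to the bonds. The right-hand side has a new bond, Si7-C4, and Si7-C9 is gone. C9-C1 rises to a double bond, and C1-C4 drops to a single bond. The changed group sits directly on C4, one of the atoms whose bonds change, on both sides. On the left, it stands at the end of the chain opposite Si7. On the right, it shares C4 with Si7, and C4 has become a stereocentre.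

A difference of 1.0 kcal/mol or less is too close to call; above that, the lower reaction energy is the more negative or less positive one; either member's reaction energy is a difference between the reactant and the product, each at its lowest located minimum: right-hand side less left-hand side; only the kind of energy changes; level and medium stay B3LYP-D3(BJ)/def2-SVP and the gas phase; structures are not part of the comparison: reactants and products are those of B3LYP-D3(BJ)/def2-SVP, and so are the harmonic frequencies; the conditions behind a free energy are an ideal gas at 1 atm for each molecule, and 298.15 K.

In electronic energy the isobutyl member shows a reaction energy of 3.2 kcal/mol, the nitro member one of 2.3 kcal/mol: a difference of 0.9 kcal/mol, too close to call.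

In free energy, 4.1 kcal/mol is computed as the reaction energy of the isobutyl member, 2.8 kcal/mol as that of the nitro member: the nitro member is lower in reaction energy by 1.3 kcal/mol.

Subtracting the isobutyl member's reaction energy from the nitro member's gives the energy of a formal exchange: the nitro member's reaction forwards, the isobutyl member's backwards.

The shifts from electronic energy to free energy are +0.9 kcal/mol (the isobutyl member) and +0.5 kcal/mol (the nitro member); the difference was -0.9 kcal/mol and becomes -1.3 kcal/mol: a change of 0.4 kcal/mol.

From 183 reactions of this class 241 pairs were formed and counted: 0.4 kcal/mol is the median size of a difference's change, 0.4 kcal/mol that of a reaction energy's shift; in eight pairs out of ten the change is 0.9 kcal/mol or less; for the 133 pairs that can be ranked in electronic energy, the ranking in free energy is the same in 111, reversed in none and too close to call in 22; this pair is one of the pairs counted for the class.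

If a further pair from the class is to be judged, the difference in electronic energy serves as the estimate in free energy, to within 0.9 kcal/mol eight times out of ten; the ranking is kept in 111 of 133 ranked pairs; single reaction energies are shifted no more than differences in this class: 0.4 kcal/mol against 0.4 kcal/mol in the median; the 0.9 kcal/mol reflects how the differences scatter, not how accurate the harmonic treatment is.

In this pair the difference changes by 0.4 kcal/mol, within the rule's 0.9 kcal/mol; in electronic energy no lower member can be named, while in free energy the nitro member lies lower.

How often such an estimate holds was counted on some computed cases of the class; for further cases it may hold less often.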